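What could the forecaster see? Only the drawn structures, the list of bonds that change, and the method. No number at all. I put myself in the same seat and look at `C[NH:3][C@@:2](C)(O)[NH:5][CH:7]=O>>[H]/[N:5]=[C:2](\C)O.C[NH:3][CH:7]=O`.

The reactant is `C[NH:3][C@@:2](C)(O)[NH:5][CH:7]=O`. C2 carries a methyl group, a hydroxyl group and two nitrogens, N3 and N5. N3 bears a methyl group. N5 bears the formyl carbon C7. The products are `[H]/[N:5]=[C:2](\C)O` and `C[NH:3][CH:7]=O`. I read off the changes. N3-C7 forms. N5-C7 breaks. C2-N3 breaks. C2-N5 rises to a double bond. The reacting atoms N3, C2, N5 and C7 make a ring of four atoms at the saddle point.

Now the forecaster's reasoning. The forecaster pictured the formyl group handed from one nitrogen to the other in one step. It reasoned that a four-membered ring with three bonds changing at once should cost a good deal. It thought the oxygen lone pairs on C2 would help the departure of N3. It still expected a high barrier, and it thought that weakening the amide bond would add to it. The forecaster argued that the forming and the breaking bond at C7 are of one kind, nitrogen to carbonyl carbon, so the transition state should be central. It expected the forming bond to be still long. It expected the breaking amide bond to be stretched yet shorter than the forming one.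

That is committed. I turn to the geometry. The calculation gives lengths of 1.60 Å for N3-C7 and 1.74 Å for N5-C7 and 1.94 Å for C2-N3 at the transition state. For the two bonds at C7, N3-C7 at the transition state, 1.60 Å, is shorter than N5-C7, 1.74 Å. So the guess that the breaking amide bond would be shorter than the forming one does not hold. For the two breaking bonds, C2-N3 at the transition state, 1.94 Å, is longer than N5-C7, 1.74 Å.

Lengths are one view. I want bond orders too, and I fix the meaning: by bond order is meant the Wiberg bond order in the IAO basis, by charge the IAO charge, at B3LYP-D3(BJ)/def2-SVP on the data set's geometries. The calculation gives an N3-C7 bond order of 0.76 at the transition state, an N5-C7 bond order of 0.58 and a C2-N3 bond order of 0.42. For the fourth bond it gives a C2-N5 bond order of 1.27. On how far each has come: N3-C7 has made 61% of its change in bond order, and N5-C7 has made 53% of its change in bond order. For the third, C2-N3 has made 57% of its change in bond order. Averaged, the three forming and breaking bonds have made 57% of their change in bond order on average. The calculation also gives a synchronicity of 0.96 at the transition state.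

Now I need energies, and a convention for them: what follows is electronic energy at B3LYP-D3/TZVP in the gas phase wherever nothing else is named, with each barrier counted from the reactant as the data set optimised it on its own. The energies are the RGD1 data set's own, at B3LYP-D3/TZVP; the set assigned the saddle point to this reaction with a trained classifier and reports no path followed from it at a DFT level; bond orders and charges are ours, at B3LYP-D3(BJ)/def2-SVP on the data set's geometries. The calculation gives a barrier of 52.5 kcal/mol in electronic energy at B3LYP-D3/TZVP in the gas phase (above the reactant as the data set optimised it on its own). For the two sides it gives a reaction energy of 3.5 kcal/mol in electronic energy at B3LYP-D3/TZVP in the gas phase (between the molecules of the two sides, each as the data set optimised it on its own). For the back reaction it gives a reverse barrier of 48.9 kcal/mol in electronic energy at B3LYP-D3/TZVP in the gas phase (above the separate products, each as the data set optimised it on its own).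

I go through the guesses one by one. On the height: the blind forecast of 35.0 kcal/mol for the barrier in electronic energy at B3LYP-D3/TZVP in the gas phase (above the reactant as the data set optimised it on its own) came out 17.5 kcal/mol too low. On the forming bond: the blind forecast of 1.85 Å for N3-C7 at the transition state came out 0.25 Å too long. On the breaking amide bond: the forecast of 1.65 Å for N5-C7 came out 0.09 Å too short, which counts as a hit. On where the saddle point sits: the blind forecast that the transition state would be central holds: this is a central transition state.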